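Which groups sit on the reacting atoms of this pair? They can be read from the reaction as drawn: `c1ccc([C:1]#[N+:4][CH2-:9])cc1.Brc1ccc([C:3]#[CH:8])cc1>>Brc1ccc([C:3]2=[CH:8][CH2:9][N:4]=[C:1]2c2ccccc2)cc1`.

As drawn, from left to right, this step is a 1,3-dipolar cycloaddition of a nitrile ylide to an alkyne.

What does the nitrile ylide `[CH2-:9][N+:4]#[C:1]c1ccccc1` carry? C1 bears a phenyl ring and is joined to N4 by a triple bond. N4 carries the formal positive charge and is bonded on its other side to C9. C9 is a methylene end with two hydrogens and the formal negative charge.

What does the alkyne `[CH:8]#[C:3]c1ccc(Br)cc1` carry? C3 bears a phenyl ring with a bromine para to the alkyne. C8, the other alkyne carbon, is the terminal one and bears one hydrogen.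

Which atoms meet? Two bonds form. C1-C3 joins the phenyl-bearing carbon of the ylide to the bromophenyl-bearing carbon of the alkyne, and C9-C8 joins the methylene end to the terminal carbon.

What is new in the product `Brc1ccc([C:3]2=[CH:8][CH2:9][N:4]=[C:1]2c2ccccc2)cc1`? It has a five-membered ring made of C1, N4, C9, C8 and C3, with nitrogen as its one heteroatom. C3-C8 drops to a double bond, and the triple bond at N4 becomes a double bond to C1. N4 and C9 no longer carry formal charges, and C9 is now a ring methylene between N4 and C8.

Electronic energies in the gas phase, barriers from the separated molecules; both levels on geometries from B3LYP-D3(BJ)/def2-SVP.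

From B3LYP-D3(BJ)/def2-SVP to ωB97M-V/def2-TZVP this step's barrier goes from 2.3 kcal/mol to 7.5 kcal/mol: by +5.2 kcal/mol.

The class's own record, 143 steps computed alike: a median move of +2.8 kcal/mol, eight of ten from +2.2 kcal/mol to +3.5 kcal/mol: this step lies over the upper end of that span.

For a next step of this class computed alike, add the class's median to its barrier at B3LYP-D3(BJ)/def2-SVP and allow 0.7 kcal/mol either way for the barrier at ωB97M-V/def2-TZVP: in the class itself that held for eight of ten or more of the steps.

This step's own barriers, 2.3 kcal/mol at B3LYP-D3(BJ)/def2-SVP and 7.5 kcal/mol at ωB97M-V/def2-TZVP, differ by 5.2 kcal/mol; the class's median added gives a sum of 5.1 kcal/mol, 2.4 kcal/mol away: outside the allowance.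

This step is itself among the 143 steps counted.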